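What could the forecaster see? The structures and the bonds that change. What could it not see? Any number from the calculation. I begin with the same drawing: `C1CCC2NC(=C([C@H](C=2C1=O)c1ccco1)C(=O)N[c:9]1[cH:8][c:3](ccc1Cl)Cl)C.[CH3:4]>>o1c(ccc1)[C@@H]1C(C(=O)N[C:9]2C(Cl)=CC=[C:3]([C@H:8]2[CH3:4])Cl)=C(C)NC2=C1C(=O)CCC2`

The step is an addition of a small carbon radical to a ring carbon of a six-membered aromatic ring.

I read the labels. C4 is the methyl carbon. C8 is a ring carbon with one hydrogen. C9 bears the amide nitrogen and C3 bears a chlorine, and C8 lies between them. C8-C4 forms. C9-C8 and C8-C3 drop to single bonds. In the product C8 carries hydrogen and C4, and C9 is drawn as the radical centre.

Now the forecaster's reasoning, step by step. The forecaster reasoned that the new carbon-carbon bond would come at the cost of the aromatic ring. The forecaster pictured the unpaired electron spread over C9, C3 and the para ring carbon. The forecaster argued that the amide nitrogen could help through its lone pair. That lone pair should be partly tied up with the carbonyl group. The chlorine on C3 should offer a small stabilisation. The forecaster reasoned that the second chlorine would lower the electron density of the ring. That should slightly favour a mildly nucleophilic radical such as methyl. The forecaster judged that neither neighbour of C8 would hinder the small methyl radical. The forecaster concluded that the barrier should sit slightly below the one for benzene. The forecaster expected an early transition state with a long forming bond.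

That is the forecast. I fix the terms for the energies: gas-phase electronic energy is meant, counted from the separated molecules.

OrbMol v2 (a neural network potential) gave both energies and geometries.

I go to the height of the step. The calculation arrives at a barrier of 5.6 kcal/mol. The barrier belongs to one starting conformer.

The blind forecast of 7.5 kcal/mol for the barrier lay 1.9 kcal/mol too high.

Next, the energy of the whole step. The two sides stand apart by a reaction energy of -21.5 kcal/mol, between the separated, relaxed molecules of both sides.

I turn to geometry, one bond at a time. Take the ring bond toward the nitrogen-bearing carbon. The computed structures give C9-C8 at 1.40 Å at the reactant end, C9-C8 at 1.42 Å in the transition structure and C9-C8 at 1.51 Å in the path's last minimum.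

Then the ring bond toward the chlorine-bearing carbon. Here I find C8-C3 at 1.38 Å at the path's start, C8-C3 at 1.41 Å at the transition state and C8-C3 at 1.50 Å at the product end of the path.

Now the new bond. It comes out with C8-C4 at 1.54 Å in the path's last minimum and C8-C4 at 2.21 Å at the transition state.

The forecast of 2.30 Å for C8-C4 proved 0.09 Å too long. The potential aims to copy ωB97M-V/def2-TZVPD. The energy of the separated reactants was raised by four tenths of a kcal/mol, a correction fitted to DFT on similar steps.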